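What happens to this ring when it gives up carbon monoxide, and how firmly can a figure for the barrier be stated?

Start with the groups on the reacting atoms, as drawn in the reaction: `COC(=O)[C:6]1=[C:3](c2c(F)c(F)c(F)c(F)c2F)[N:8](C)[C:9](=[O:7])[C:2]1=[O:1]>>COC(=O)[C:6](/[C:3](c1c(F)c(F)c(F)c(F)c1F)=[N:8]/C)=[C:2]=[O:1].[C-:9]#[O+:7]`. C3 carries a pentafluorophenyl group, N8 carries a methyl group, and C6 carries a methyl ester group.

The step drawn here, read from left to right, is a loss of carbon monoxide from a pyrrole-2,3-dione to an imidoylketene.

Now take the reactant's ring. It has five members: N8, C9, C2, C6 and C3, in that sequence, with C3 bonded back to N8. C9 and C2 are two carbonyl carbons bonded to each other. C9 bears O7 and is bonded to N8, which makes that end of the ring an amide. C2 bears O1 and is bonded to C6, which makes it a ketone carbon. C6 and C3 share the ring's one carbon-carbon double bond, so the ester group and the pentafluorophenyl group stand on neighbouring atoms of that double bond.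

In this step two bonds break and none forms. N8-C9 breaks, and C9-C2 breaks in the same step, so C9 departs with O7 as free carbon monoxide and the ring is open. C9-O7 rises to a triple bond, drawn with a negative formal charge on C9 and a positive one on O7. N8-C3 rises to a double bond, C6-C3 drops to a single bond, and C2-C6 rises to a double bond.

The product is an open chain. C3 bears the pentafluorophenyl group and the imine nitrogen N8 with its methyl group, and C6 bears the ester group and the ketene carbon C2, which now stands between double bonds to C6 and O1.

Electronic energies in the gas phase, barriers from the reactant at its lowest located minimum; both levels on geometries from B3LYP-D3(BJ)/def2-SVP.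

At B3LYP/def2-SVP this step's barrier is 44.7 kcal/mol, at B3LYP-D3(BJ)/def2-SVP 43.8 kcal/mol: a move by -0.9 kcal/mol.

Eight of ten of the 84 steps of its class computed alike show a move between -1.0 kcal/mol and -0.1 kcal/mol, with a median of -0.5 kcal/mol: this step lies inside that span.

Between B3LYP/def2-SVP and B3LYP-D3(BJ)/def2-SVP the class's median move is small, -0.5 kcal/mol: on a next step of this class computed alike it is the allowance that counts: 0.5 kcal/mol around the barrier at B3LYP/def2-SVP with the median added, as in eight of ten or more of these steps.

Held against this step: the sum, 44.2 kcal/mol, lies 0.4 kcal/mol from the barrier at B3LYP-D3(BJ)/def2-SVP, 43.8 kcal/mol: inside the allowance.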